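The 2-pyridyl member: `c1ccc([C:9]([O:6][CH2:5][CH:7]=[CH2:4])=[S:2])nc1>>c1ccc([C:9](=[O:6])[S:2][CH2:4][CH:7]=[CH2:5])nc1`

The isopropyl member: `CC(C)[C:9]([O:6][CH2:5][CH:7]=[CH2:4])=[S:2]>>CC(C)[C:9](=[O:6])[S:2][CH2:4][CH:7]=[CH2:5]`

Taken from left to right as drawn, each of the two reactions is a [3,3] rearrangement of an O-allylic thiono compound to the S-allylic thiolo compound, drawn as one step.

In both reactions the atoms whose bonds change are the same: a carbon, C9, carrying an oxygen, O6, and a sulfur, S2, and a three-carbon allyl chain, C5, C7 and C4. On the left-hand side of each, the chain is attached to O6 through its end carbon C5, and S2 has C9 as its one neighbour. On the right-hand side of each, the chain is attached to S2 through its other end carbon, C4, and O6 has C9 as its one neighbour. Between the two sides, S2-C4 forms and O6-C5 breaks. C9-O6 rises to a double bond and S2-C9 drops to a single bond; C5-C7 rises to a double bond and C7-C4 drops to a single bond.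

The one group changed from one member to the other is the group on C9: a pyridine ring in the 2-pyridyl member, joined through the ring carbon next to the ring nitrogen, and an isopropyl group in the isopropyl member, joined through its carbon bearing two methyl groups. On both sides of each reaction this group stands directly on C9, an atom whose bonds change, next to O6 and S2 and further off from the three chain carbons.

Which member has the lower, that is the more negative, reaction energy is said only for differences above 1.0 kcal/mol; at neither level is a structure relaxed again: reactants and products stand as optimised at B3LYP-D3(BJ)/def2-SVP; both reaction energies are defined alike: the difference between the reactant and the product, each at its lowest located minimum, with the left-hand side subtracted; gas phase and electronic energy are common to the four reaction energies.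

At M06-2X/def2-TZVP the reaction energy of the 2-pyridyl member is -13.1 kcal/mol and that of the isopropyl member -12.0 kcal/mol; the difference comes to 1.1 kcal/mol, and the lower value belongs to the 2-pyridyl member.

The 2-pyridyl member's reaction energy at ωB97M-V/def2-TZVP amounts to -14.8 kcal/mol, the isopropyl member's to -13.7 kcal/mol: a difference of 1.1 kcal/mol, and the 2-pyridyl member lies lower.

The difference, the isopropyl member's reaction energy less the 2-pyridyl member's, is itself a reaction energy: that of a formal exchange, the isopropyl member's reaction run forwards and the 2-pyridyl member's run backwards.

Between M06-2X/def2-TZVP and ωB97M-V/def2-TZVP the shifts in reaction energy are -1.7 kcal/mol for the 2-pyridyl member, -1.7 kcal/mol for the isopropyl member; the difference is +1.1 kcal/mol both times: unchanged to the tenth.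

In this class, where 155 pairs of 135 reactions are counted, the median shift of a reaction energy is 1.6 kcal/mol in size, the median change of a difference 0.2 kcal/mol; eight in ten differences change by 0.5 kcal/mol or less; 78 pairs can be ranked at M06-2X/def2-TZVP, and at ωB97M-V/def2-TZVP the ranking is unchanged in 63, reversed in none and lost, as too close, in 15; the pairs counted for the class include this pair.

For a pair of the class that was not counted, the difference at M06-2X/def2-TZVP serves as the estimate at ωB97M-V/def2-TZVP, to within 0.5 kcal/mol eight times out of ten; the ranking is kept in 63 of 78 ranked pairs; a difference changes by 0.2 kcal/mol in the median, a reaction energy on its own shifts by 1.6 kcal/mol: at least twice as much; whether either level is right in itself, these counts do not say.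

In this pair the difference is the same to the tenth at both settings, within the rule's 0.5 kcal/mol; at M06-2X/def2-TZVP as at ωB97M-V/def2-TZVP, the lower reaction energy belongs to the 2-pyridyl member.

How often such an estimate holds was counted on some computed cases of the class; for further cases it may hold less often.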